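Read from the reactant end of the path, the step as drawn is `C/[CH:9]=[CH:6]/C.O=[N+]([O-])c1ccc([C:3](=[O:7])[O:1][OH:5])cc1>>C[C@@H:9]1[C@@H:6](C)[O:5]1.O=[N+]([O-])c1ccc([C:3]([OH:7])=[O:1])cc1`. As drawn, from left to right, this step is an epoxidation of an alkene by a peracid (the Prilezhaev reaction). On the left, C9 and C6 are the two doubly bonded carbons of `C/[CH:9]=[CH:6]/C`, and each of them carries one methyl group. In `[O:7]=[C:3]([O:1][OH:5])c1ccc([N+](=O)[O-])cc1`, H5 is bonded to O5, O5 is bonded to O1, and O1 is bonded to C3. That carbon also bears the doubly bonded O7 and is attached to a benzene ring with a nitro group in the para position. Comparing the two sides shows that C9-O5, C6-O5 and H5-O7 form, while O5-H5 and O5-O1 break. C9-C6 drops to a single bond, C3-O7 drops to a single bond, and O1-C3 rises to a double bond. O5 thus passes from the peracid to the two alkene carbons, and H5 passes from O5 to O7. The right side holds `C[C@H]1O[C@@H]1C`, with a ring of three atoms, two carbons and one oxygen, and the acid `O=C(O)c1ccc([N+](=O)[O-])cc1`.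

The level is B3LYP-D3(BJ)/def2-SVP in the gas phase, the energies are given in electronic energy and a barrier is counted from the complex of the two partners, unless something else is named. By bond order is meant the Wiberg bond order in the IAO basis, by charge the IAO charge. Near the reactant end, attention goes to O5 and H5. In the calculation, the point at 2% of the stretch of the path in which the bonds change has an electronic energy at B3LYP-D3(BJ)/def2-SVP in the gas phase of 8.1 kcal/mol above the complex of the two partners, with 2.43 Å for C9-O5 (bond order 0.06), 2.46 Å for C6-O5 (0.05), 1.76 Å for H5-O7 (0.09), 0.99 Å for O5-H5 (0.76), 1.50 Å for O5-O1 (0.89). How high is the barrier? The computed climb comes out as a barrier of 14.5 kcal/mol at B3LYP-D3(BJ)/def2-SVP in the gas phase, in electronic energy, above the complex of the two partners. Beside it stands a barrier of 22.8 kcal/mol at ωB97M-V/def2-TZVP//B3LYP-D3(BJ)/def2-SVP in the gas phase, in electronic energy, above the complex of the two partners. Where does the transition state lie? The transition state is reached at 33% of the stretch of the path in which the bonds change. And how is its position judged by the bonds? Early or late is judged here by the bond orders: on average the several forming and breaking bonds have come 24% of their way at the transition state (early under 40%, late over 60%), which makes it early; the place on the way, in per cent of the stretch, is a second measure. How do the two new bonds to O5 compare there? C9-O5 and C6-O5 are about equally far along at the transition state. How does O5-O1 stand against O5-H5 at that point? At the transition state, O5-O1 is further along than O5-H5.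

Do the bonds change together or one after the other? Along the path the bonds change in one stage. Do C9-O5 and C6-O5 share their timing? Along the path C9-O5 and C6-O5 change together. And the two bonds to H5? Along the path H5-O7 and O5-H5 change together. Where does O5-O1 come in relation to the transfer of H5? Along the path O5-O1 changes before O5-H5. By what point has O5-O1 made its change? O5-O1 has made half of its change by 38% of the stretch of the path in which the bonds change. And H5-O7? H5-O7 has made half of its change by 87% of that stretch.

The bonds to read next are O5-O1 and O5-H5. Along the computed path, the point at 75% of the stretch of the path in which the bonds change has an electronic energy at B3LYP-D3(BJ)/def2-SVP in the gas phase of 4.0 kcal/mol below the complex of the two partners, with 1.71 Å for C9-O5 (bond order 0.69), 1.74 Å for C6-O5 (0.68), 1.53 Å for H5-O7 (0.26), 1.10 Å for O5-H5 (0.59), 2.18 Å for O5-O1 (0.10). From the point at 75% of that stretch the energy has 55.5 kcal/mol yet to fall to the minimum at the product end of the path. The calculation gives a -59.5 kcal/mol reaction energy at B3LYP-D3(BJ)/def2-SVP in the gas phase, in electronic energy, between the minima at the two ends of the path.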